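The question: for the step `N#CC[N:7]=[N+:9]=[N-:5].CO[C:8]#[CH:6]>>CO[c:8]1[n:7](CC#N)[n:9][n:5][cH:6]1`, which bonds are made and broken between the labelled atoms, what is its barrier in two kinds of calculation, and what allowance does that give for a next step of its class?

Two bonds have to be made, N7-C8 and N5-C6, while N7-N9, N9-N5 and C8-C6 have to give up bond order and remain as bonds. As drawn, from left to right, this step is a 1,3-dipolar cycloaddition of an azide to an alkyne.

The azide `N#CC[N:7]=[N+:9]=[N-:5]` is a chain of three nitrogens. N7 carries the cyanomethyl group, a methylene joined to a cyano group; N9, in the middle, has the formal positive charge; N5, at the end, has the formal negative charge. N7-N9 and N9-N5 are both drawn as double bonds. The alkyne `[CH:6]#[C:8]OC` is methoxyacetylene, with a terminal carbon: C8 carries the methoxy oxygen, C6 carries a hydrogen, and C8-C6 is drawn as a triple bond.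

The two ends of the azide pair with the two ends of the alkyne in one particular way: the substituted nitrogen N7 bonds to the methoxy-bearing carbon C8, and the terminal nitrogen N5 bonds to the hydrogen-bearing carbon C6. The product `CO[c:8]1[cH:6][n:5][n:9][n:7]1CC#N` holds a new five-membered ring of C8, N7, N9, N5 and C6, and the formal charges are gone. In this ring N7 bears the cyanomethyl group, C8 the methoxy group and C6 its hydrogen.

Electronic energies in the gas phase, barriers from the separated molecules; both levels on geometries from B3LYP-D3(BJ)/def2-SVP. 11.4 kcal/mol at B3LYP-D3(BJ)/def2-SVP, 15.3 kcal/mol at B3LYP-D3(BJ)/def2-TZVP: this step's barrier moves by +3.9 kcal/mol between the two. In its class, 125 steps computed alike, the same change comes to +3.6 kcal/mol in the median and to between +3.0 kcal/mol and +4.8 kcal/mol in eight of ten: this step lies inside that span. In eight of ten or more of these steps the class's median, added to the barrier at B3LYP-D3(BJ)/def2-SVP, gave the barrier at B3LYP-D3(BJ)/def2-TZVP to within 1.2 kcal/mol: on a next step of the class computed alike allow for that much. For this step the sum is 15.0 kcal/mol and the barrier at B3LYP-D3(BJ)/def2-TZVP 15.3 kcal/mol: 0.3 kcal/mol apart, within the allowance.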